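`FC(F)(F)c1ccc(/[CH:3]=[CH:2]/[CH2:8][SiH3:6])cc1>>FC(F)(F)c1ccc([C@@H:3]([CH:2]=[CH2:8])[SiH3:6])cc1`

`C[Si](C)(C)/[CH:3]=[CH:2]/[CH2:8][SiH3:6]>>C[Si](C)(C)[C@@H:3]([CH:2]=[CH2:8])[SiH3:6]`

One class holds both reactions shown: taken from left to right as drawn, either one is a 1,3-silyl shift of an allylsilane.

One group separates the two reactions: the 4-(trifluoromethyl)phenyl member has a 4-(trifluoromethyl)phenyl ring on C3, and the trimethylsilyl member has a trimethylsilyl group there. On the left-hand side of each reaction stands an allylsilane, built on the three-carbon chain C3, C2, C8. The double bond lies between C3 and C2, and the silyl group Si6 is on the end carbon C8. On the right-hand side stands an isomer of it, with Si6 on C3 and a terminal double bond between C2 and C8. The bond changes are the same in both reactions. Si6-C3 forms and Si6-C8 breaks. C8-C2 rises to a double bond and C2-C3 drops to a single bond. C3 carries four different groups on the right-hand side, and the drawing gives it one configuration. The changed group is bonded to C3 on both sides, so it sits directly on an atom whose bonds change. The trimethylsilyl group is attached through its own silicon atom. The aryl ring is attached through a ring carbon, with its trifluoromethyl group further off, at the para position.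

A reaction energy is, for both members, the difference between the reactant and the product, each at its lowest located minimum, left-hand side subtracted from right-hand side; at neither level is a structure relaxed again: reactants and products stand as optimised at B3LYP-D3(BJ)/def2-SVP; lower means more negative or less positive, and a lower member is named only where the two differ by more than 1.0 kcal/mol; what is compared throughout is the electronic reaction energy in the gas phase.

For the reaction energy at M06-2X/def2-TZVP the calculation returns 5.1 kcal/mol for the 4-(trifluoromethyl)phenyl member and -0.9 kcal/mol for the trimethylsilyl member; the difference comes to 6.0 kcal/mol, and the lower value belongs to the trimethylsilyl member.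

At ωB97M-V/def2-TZVP the 4-(trifluoromethyl)phenyl member shows a reaction energy of 4.5 kcal/mol, the trimethylsilyl member one of -0.8 kcal/mol; the difference comes to 5.3 kcal/mol, and the lower value belongs to the trimethylsilyl member.

The trimethylsilyl member's reaction energy less the 4-(trifluoromethyl)phenyl member's equals the energy of an exchange on paper, in which the trimethylsilyl member's reaction runs forwards and the 4-(trifluoromethyl)phenyl member's backwards.

Between M06-2X/def2-TZVP and ωB97M-V/def2-TZVP the shifts in reaction energy are -0.6 kcal/mol for the 4-(trifluoromethyl)phenyl member, +0.1 kcal/mol for the trimethylsilyl member; the difference reads -6.0 kcal/mol at M06-2X/def2-TZVP and -5.3 kcal/mol at ωB97M-V/def2-TZVP and so changes by 0.7 kcal/mol.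

For 245 pairs from 186 reactions of the class, the median sizes are 0.5 kcal/mol for the shift of a reaction energy and 0.2 kcal/mol for the change of a difference; in eight pairs out of ten the change stays at 0.6 kcal/mol or less; ranking is possible at M06-2X/def2-TZVP for 123 pairs: at ωB97M-V/def2-TZVP the ranking comes out the same in 99, opposite in none, too close to call in 24; this pair was itself counted.

Given a further pair from this class, the difference at ωB97M-V/def2-TZVP can be put equal to the one at M06-2X/def2-TZVP, a rule that is off by 0.6 kcal/mol or less eight times out of ten; in 99 of the 123 ranked pairs the lower member stays the same; one reaction energy alone shifts by 0.5 kcal/mol in the median, at least double the 0.2 kcal/mol of a difference; the counts compare one setting with the other and give no verdict on either level.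

This pair's own difference changes by 0.7 kcal/mol between the two settings, outside the rule's 0.6 kcal/mol; the trimethylsilyl member stays the lower member, at M06-2X/def2-TZVP and at ωB97M-V/def2-TZVP.

How often such an estimate holds was counted on some computed cases of the class; for further cases it may hold less often.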